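`C[C:9](=[O:4])[C:2](c1ccccn1)=[C:7]=[O:1].C[CH:3]=[O:5]`

You have two bonds to make, O4-C3 and C7-O5, and none to break outright, in this reaction: `C[C:9](=[O:4])[C:2](c1ccccn1)=[C:7]=[O:1].C[CH:3]=[O:5]>>C[C:9]1=[C:2](c2ccccn2)[C:7](=[O:1])[O:5][C@H:3](C)[O:4]1`. As drawn, from left to right, this step is a [4+2] cycloaddition of an alpha-oxoketene with a carbonyl compound to a 1,3-dioxin-4-one.

What is the molecule on the left? Look at `C[C:9](=[O:4])[C:2](=[C:7]=[O:1])c1ccccn1`: C7 stands between C2 and O1, with a double bond to each, and that is the ketene unit. C2 carries two groups beyond C7. One is a pyridine ring, joined through the ring carbon next to the nitrogen. The other is an acetyl group, whose carbonyl carbon is C9, with O4 as its oxygen and a methyl group on C9. And the partner? It is acetaldehyde, `C[CH:3]=[O:5]`, where C3 bears a methyl group and a hydrogen and has a double bond to O5.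

Which atoms does each molecule bring to the new ring? The ketene supplies four atoms in a row, O4, C9, C2 and C7, and acetaldehyde supplies two, C3 and O5. Where does each new bond run? O4-C3 forms, joining the acetyl oxygen to the aldehyde carbon. C7-O5 forms, joining the aldehyde oxygen to the ketene carbon C7.

What becomes of the double bonds? O4-C9 drops to a single bond. C2-C7 drops to a single bond. C3-O5 drops to a single bond. C9-C2, drawn single in the ketene, rises to a double bond. And O1? It is drawn as a carbonyl oxygen on C7 on both sides of the arrow.

What do you have in `C[C:9]1=[C:2](c2ccccn2)[C:7](=[O:1])[O:5][C@H:3](C)[O:4]1`? A new six-membered ring with two ring oxygens, O4 and O5, both on C3, which is drawn as a stereocentre.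

The geometries come from B3LYP-D3(BJ)/def2-SVP; the barriers, electronic energies in the gas phase, count from the separated molecules. At B3LYP-D3(BJ)/def2-SVP this step's barrier is 4.0 kcal/mol, at B3LYP-D3(BJ)/def2-TZVP 7.4 kcal/mol: a move by +3.4 kcal/mol. The class's own record, 56 steps computed alike: a median move of +4.4 kcal/mol, eight of ten from +3.5 kcal/mol to +5.3 kcal/mol: this step lies under the lower end of that span. The barrier at B3LYP-D3(BJ)/def2-SVP with the class's median added came within 0.9 kcal/mol of the barrier at B3LYP-D3(BJ)/def2-TZVP in eight of ten or more of these steps: allow for as much on a next step of the class. For this step the sum did not come within the allowance: 8.4 kcal/mol, 1.0 kcal/mol from its barrier at B3LYP-D3(BJ)/def2-TZVP; without the median added the miss is 3.4 kcal/mol; this step is itself among the 56 steps counted.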